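`COC(=O)[C:9]([CH2:3][C@@H:7](OC)[CH:5]=[CH2:2])=[CH2:6]`

A methoxy group sits on C7, and an ester group sits on C9. C7 is also joined to C5, which has a double bond to the methylene end C2. C9 has a double bond to the methylene end C6. Between C7 and C9 stands the methylene carbon C3. The step as drawn is `COC(=O)[C:9]([CH2:3][C@@H:7](OC)[CH:5]=[CH2:2])=[CH2:6]>>COC(=O)[C:9](=[CH2:3])[CH2:6][CH2:2]/[CH:5]=[CH:7]/OC`. As drawn, from left to right, this step is a Cope rearrangement. Read the arrow with suspicion and it still says this: C2-C6 forms and C7-C3 breaks. C5-C7 rises to a double bond, C3-C9 rises to a double bond, C2-C5 drops to a single bond and C9-C6 drops to a single bond. The methoxy group stays on C7, and the ester group stays on C9.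

The forecaster reasoned that the step would pass through one transition state and no intermediate. The forecaster argued that a methoxy group on C7 would weaken C7-C3, so that bond should be well on its way to breaking before C2-C6 tightens much. The forecaster judged the step moderately exothermic, and that should leave the transition state roughly central. The methoxy group on the breaking bond should also bring the barrier under that of the unsubstituted parent diene.

A sceptic asks for numbers, so now to the calculation. Throughout, the level is B3LYP-D3(BJ)/def2-SVP in the gas phase, the energies are given in electronic energy and a barrier is counted from the minimum at the reactant end of the path, unless something else is named. For the bonds, the charges are IAO charges and the bond orders are of Wiberg's kind, in the IAO basis.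

Where do C2-C6 and C7-C3 stand near the start of the stretch? 5% of the way along the stretch of the path in which the bonds change, the electronic energy at B3LYP-D3(BJ)/def2-SVP in the gas phase lies 10.4 kcal/mol above the minimum at the reactant end of the path; C2-C6 measures 2.51 Å (bond order 0.08), C7-C3 measures 1.59 Å (0.91).

Where does the transition state lie? The transition state comes at 47% of the stretch of the path in which the bonds change. On the place of the saddle point, the blind forecast that the transition state would be central holds: the two forming and breaking bonds have made 47% of their change in bond order at the transition state, on average: by that measure (under 40% early, over 60% late) it is central; where it lies on the way, in per cent of the stretch, is another measure.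

How high does that saddle point stand? The calculation gives a 32.0 kcal/mol barrier at ωB97M-V/def2-TZVP//B3LYP-D3(BJ)/def2-SVP in the gas phase, in electronic energy, above the minimum at the reactant end of the path. Beside it stands a 26.3 kcal/mol barrier at B3LYP-D3(BJ)/def2-SVP in the gas phase, in electronic energy, above the minimum at the reactant end of the path. The blind forecast of 29.0 kcal/mol for the barrier in electronic energy above the minimum at the reactant end of the path at B3LYP-D3(BJ)/def2-SVP in the gas phase proved 2.7 kcal/mol too high.

Do C2-C6 and C7-C3 change in step, or one ahead of the other? C2-C6 has made half of its change by 43% of the stretch of the path in which the bonds change, and C7-C3 has made half of its change by 56% of that stretch. C2-C6 is further along than C7-C3 at the transition state. Concerning the sequence, the blind forecast that C7-C3 would change before C2-C6 along the path has the numbers leaning against it: they put C2-C6 ahead, though not by enough on every measure for a firm call.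

Is there a stop on the way, an intermediate between the two ends? The forecast that the path would run in one stage holds: the path runs in one stage.

What do C2-C6 and C7-C3 look like on the far side of the saddle point? 76% of the way along the stretch of the path in which the bonds change, the electronic energy at B3LYP-D3(BJ)/def2-SVP in the gas phase lies 14.4 kcal/mol above the minimum at the reactant end of the path; C2-C6 measures 1.64 Å (bond order 0.89), C7-C3 measures 2.21 Å (0.19).

The path goes on beyond the point at 76% of that stretch: the energy there is still 17.8 kcal/mol above the minimum at the product end of the path. The calculation finds a -3.4 kcal/mol reaction energy at B3LYP-D3(BJ)/def2-SVP in the gas phase, in electronic energy, between the minima at the two ends of the path.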